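On seeing `[H]/N=C/C` and `CC(C)=CN`, the forecaster thought of the cost of closing a small ring. What do the drawn structures say for themselves? The labelled reaction is `[H]/[N:8]=[CH:2]/C.C[C:4](C)=[CH:9]N>>C[C:4]1(C)[C@@H:9](N)[NH:8][C@@H:2]1C`. Two bonds form, C4-C2 and C9-N8. In the product `C[C@H:2]1[NH:8][C@H:9](N)[C:4]1(C)C` the atoms C2, C4, C9 and N8 make up a ring of four atoms, one of them a nitrogen. C4 carries two methyl groups, C9 carries the amino group, and C2 carries one methyl group.

The forecaster reasoned that squeezing four atoms into a tight rectangle should be costly. It reasoned that both partners would have to bend as the ring closes, so the barrier should be high. The forecaster argued that the amino group on C9 would push electron density onto C4. It pictured C4 as the nucleophilic end and C2 as the electrophilic end, so C4-C2 should be a partial bond at the transition state. The forecaster judged N8 a weak nucleophile, and it thought that C9 would turn electrophilic only once charge had shifted. From that it expected C9-N8 to be the longer of the two contacts at the transition state. The forecaster assumed that the two methyl groups on C4 would add something to the barrier. It reasoned that charge separation should help the carbon-carbon bond, so the barrier would come out below that of a nonpolar closure of the same kind. With one bond far along and the other hardly changed, the forecaster concluded that the transition state should be central.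

What has to be known before any of this can be weighed? Whose numbers they are, and of what kind.

The saddle point and the energies are the RGD1 data set's: electronic energies at B3LYP-D3/TZVP in the gas phase, each side as the set optimised it, each molecule on its own. The set assigned the saddle point to this reaction with a trained classifier and reports no path followed from it at a DFT level. Bond orders (Wiberg, IAO basis) and IAO charges are ours, at B3LYP-D3(BJ)/def2-SVP on the set's geometries.

Which distance has to be known to begin the check? The carbon-carbon contact. The optimised saddle point has C4-C2 measuring 1.92 Å at the transition state. On that distance: the forecast of 2.05 Å for C4-C2 came out 0.13 Å too long, which counts as a hit.

How far apart are the carbon and the nitrogen of the other contact? The same geometry shows C9-N8 measuring 2.33 Å. The forecast of 2.45 Å for C9-N8 came out 0.12 Å too long, which counts as a hit.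

A length alone does not tell how much bond there is. What do the bond orders say? Between the two carbon atoms the calculation finds a C4-C2 bond order of 0.52, and beside it stands a C9-N8 bond order of 0.18. The other two sides of the ring come with a C4-C9 bond order of 1.10 and a C2-N8 bond order of 1.27. As shares of the whole change between reactant and product: C4-C2 has made 55% of its change in bond order, and C9-N8 has made 19% of its change in bond order. Averaged, the two forming bonds have made 37% of their change in bond order on average. As to where the saddle point stands between the two sides, the blind forecast that the transition state would be central does not hold: this is an early transition state.

What remains to be asked is how the energies stand. For the balance between the two sides the computed result is a -6.2 kcal/mol reaction energy. Opening the ring again means a reverse barrier of 58.5 kcal/mol above the product. How high is the climb in the forward direction? In the calculation it is a 52.3 kcal/mol barrier above the separate reactants. For this height, the blind forecast of 32.0 kcal/mol for the barrier came out 20.3 kcal/mol too low.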